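Start with what is drawn. In `C=[C:5]=[CH:6][CH2:8]N` the amino group sits on C8, and C8 also carries the hydrogen H8, the atom that has to move. Next to C8 stands C6, which is double-bonded to C5, the central carbon of two adjacent double bonds; a methylene end lies on the other side of C5. The partner `[O:9]=[CH2:7]` is formaldehyde: C7 carries two hydrogens and the oxygen O9.

The product `C=[C:5]([CH2:7][OH:9])/[CH:6]=[CH:8]\N` says what this step must do. C7-C5 forms, O9-H8 forms and C8-H8 breaks. C5-C6 drops to a single bond, C6-C8 rises to a double bond and C7-O9 drops to a single bond. At the saddle point the reacting atoms form a ring of six atoms: C5, C6, C8, H8, O9 and C7.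

The saddle point and the minima on both sides were optimised at B3LYP-D3(BJ)/def2-SVP in the gas phase. How high is the barrier for this reorganisation? How far does the figure differ from one level to another on those geometries?

Unless something else is named, an energy here is an electronic energy at B3LYP-D3(BJ)/def2-SVP in the gas phase, and a barrier is counted from the separated molecules. For this step the calculation gives a barrier of 21.1 kcal/mol in electronic energy above the separated molecules at B3LYP-D3(BJ)/def2-SVP in the gas phase.

Keep the geometries and take the next level as a single point. This yields a barrier of 26.0 kcal/mol in electronic energy above the separated molecules at B3LYP/def2-SVP//B3LYP-D3(BJ)/def2-SVP in the gas phase. Set against B3LYP-D3(BJ)/def2-SVP, B3LYP/def2-SVP//B3LYP-D3(BJ)/def2-SVP raises the barrier, counted from the separated molecules, by 4.9 kcal/mol, both in electronic energy in the gas phase.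

Now change both the functional and the basis set, again as a single point on those geometries. That route arrives at a barrier of 26.7 kcal/mol in electronic energy above the separated molecules at M06-2X/def2-TZVP//B3LYP-D3(BJ)/def2-SVP in the gas phase. Set against B3LYP-D3(BJ)/def2-SVP, M06-2X/def2-TZVP//B3LYP-D3(BJ)/def2-SVP raises the barrier, counted from the separated molecules, by 5.7 kcal/mol, both in electronic energy in the gas phase.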